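`Cl[C:5]#[N+:4][N-:1]c1ccccc1.C[C:3]#[CH:6]>>C[c:3]1[n:1](-c2ccccc2)[n:4][c:5](Cl)[cH:6]1`

`Cl[C:5]#[N+:4][N-:1]c1ccccc1.Cl[C:3]#[CH:6]>>Cl[c:5]1[n:4][n:1](-c2ccccc2)[c:3](Cl)[cH:6]1`

Taken from left to right as drawn, each of the two reactions is a 1,3-dipolar cycloaddition of a nitrile imine to an alkyne.

The single change between the two structures lies in the alkyne: the methyl member carries a methyl group on C3, the chloro member a chlorine atom on C3. On the left-hand side of each reaction stand two molecules: the same nitrile imine, with a chlorine atom on C5 and a phenyl group on N1, and a terminal alkyne, whose C3 and C6 share a triple bond and whose C6 bears hydrogen. On the right-hand side of each stands one molecule, a pyrazole with a five-membered ring of N1, N4, C5, C6 and C3. Two bonds form, the same two in both members: C5-C6 and N1-C3. No bond is broken as drawn: C5-N4 and C6-C3, triple bonds on the left-hand side, stand as ring bonds on the right-hand side. The positive charge on N4 and the negative charge on N1 are gone from the right-hand side. The varied group sits directly on C3, an atom whose bonds change, on both sides: on the left-hand side on the alkyne carbon bonded to C6, on the right-hand side on the ring carbon that joins N1 and C6.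

A reaction energy is, for both members, the difference between the separate, relaxed molecules of the two sides, left-hand side subtracted from right-hand side; lower means further towards the negative; at 1.0 kcal/mol or less apart, two reaction energies are too close to call; reactants and products keep the structures optimised at B3LYP-D3(BJ)/def2-SVP, at whichever level their energy is computed; the reaction energies compared are electronic ones, for the gas phase.

At B3LYP/def2-SVP the methyl member shows a reaction energy of -104.2 kcal/mol, the chloro member one of -108.9 kcal/mol; the two differ by 4.7 kcal/mol, with the chloro member the lower.

The methyl member's reaction energy at B3LYP-D3(BJ)/def2-SVP amounts to -111.4 kcal/mol, the chloro member's to -116.0 kcal/mol; the two differ by 4.6 kcal/mol, with the chloro member the lower.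

Run the chloro member's reaction forwards and the methyl member's backwards, on paper: the energy of that exchange is the chloro member's reaction energy less the methyl member's.

From B3LYP/def2-SVP to B3LYP-D3(BJ)/def2-SVP, -7.2 kcal/mol is the shift of the methyl member's reaction energy and -7.1 kcal/mol that of the chloro member's; the difference reads -4.7 kcal/mol at B3LYP/def2-SVP and -4.6 kcal/mol at B3LYP-D3(BJ)/def2-SVP and so changes by 0.1 kcal/mol.

In this class, where 190 pairs of 199 reactions are counted, this change of level shifts a reaction energy by 7.4 kcal/mol and the difference within a pair by 0.5 kcal/mol, median sizes; in eight pairs out of ten the difference changes by at most 1.1 kcal/mol; for the 147 pairs that can be ranked at B3LYP/def2-SVP, the ranking at B3LYP-D3(BJ)/def2-SVP is the same in 132, reversed in none and too close to call in 15; this pair is one of the pairs counted for the class.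

On a further pair from this class, carry the difference at B3LYP/def2-SVP over unchanged; eight times out of ten the difference at B3LYP-D3(BJ)/def2-SVP lies within 1.1 kcal/mol of that; the lower member stays the lower in 132 of 147 pairs that can be ranked; for a single reaction energy the median shift is 7.4 kcal/mol: at least twice a difference's 0.5 kcal/mol; whether either level is right in itself, these counts do not say.

The rule, applied to this pair, misses by 0.1 kcal/mol, within the 1.1 kcal/mol allowed; at B3LYP/def2-SVP as at B3LYP-D3(BJ)/def2-SVP, the lower reaction energy belongs to the chloro member.

How often such an estimate holds was counted on some computed cases of the class; for further cases it may hold less often.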